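`CC[C:7](C(=O)OC)=[N+:8]=[N-:5].N#CC[C:1]#[CH:4]>>CC[C@:7]1(C(=O)OC)[N:8]=[N:5][C:1](CC#N)=[CH:4]1`

`COC(=O)[C:7](S(C)(=O)=O)=[N+:8]=[N-:5].N#CC[C:1]#[CH:4]>>COC(=O)[C@@:7]1(S(C)(=O)=O)[N:8]=[N:5][C:1](CC#N)=[CH:4]1`

Taken from left to right as drawn, the one reaction is a 1,3-dipolar cycloaddition of a diazo compound to an alkyne and so is the other.

One group is swapped between the two drawings: the ethyl member carries an ethyl group on C7 where the methylsulfonyl member carries a methylsulfonyl group, bound to C7 through its sulfur. On each left-hand side stand two separate molecules. One is a diazo compound, a chain of C7, N8 and N5 with double bonds C7-N8 and N8-N5, a positive formal charge on N8 and a negative one on N5; C7 also bears the methyl ester group and the changed group. The other molecule is the same in both reactions: a terminal alkyne, with a triple bond C4-C1, a hydrogen on C4 and a cyanomethyl group on C1. On each right-hand side stands one molecule, a ring of five atoms running C7, N8, N5, C1, C4. Two bonds are new there: C7-C4 and N5-C1. No link between two atoms is gone from the right-hand side. C7-N8 drops to a single bond, C4-C1 is a double bond on the right, and the formal charges on N8 and N5 are gone. The changed group stands directly on C7, an atom whose bonds change, on both sides: on the left at the carbon end of the diazo chain, on the right on the ring carbon that holds C7-C4 and C7-N8. There C7 has four single bonds, and the ester group shares it with the changed group.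

Gas phase and electronic energy are common to the four reaction energies; either member's reaction energy is a difference between the separate, relaxed molecules of the two sides: right-hand side less left-hand side; reactants and products keep the structures optimised at B3LYP-D3(BJ)/def2-SVP, at whichever level their energy is computed; which member has the lower, that is the more negative, reaction energy is said only for differences above 1.0 kcal/mol.

At B3LYP-D3(BJ)/def2-SVP the reaction energy of the ethyl member is -49.1 kcal/mol and that of the methylsulfonyl member -53.6 kcal/mol; the difference comes to 4.5 kcal/mol, and the lower value belongs to the methylsulfonyl member.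

The ethyl member has a reaction energy of -43.3 kcal/mol at B3LYP-D3(BJ)/def2-TZVP, the methylsulfonyl member one of -44.1 kcal/mol: a difference of 0.8 kcal/mol, too close to call.

The difference, the methylsulfonyl member's reaction energy less the ethyl member's, is itself a reaction energy: that of a formal exchange, the methylsulfonyl member's reaction run forwards and the ethyl member's run backwards.

On going from B3LYP-D3(BJ)/def2-SVP to B3LYP-D3(BJ)/def2-TZVP the reaction energy of the ethyl member shifts by +5.8 kcal/mol, the one of the methylsulfonyl member by +9.5 kcal/mol: the difference goes from -4.5 kcal/mol to -0.8 kcal/mol, a change of 3.7 kcal/mol.

Within the class (329 counted pairs from 315 reactions), signs aside, the median is 5.2 kcal/mol for a reaction energy's shift and 0.6 kcal/mol for a difference's change, and 1.2 kcal/mol bounds the change in eight pairs out of ten; for the 261 pairs that can be ranked at B3LYP-D3(BJ)/def2-SVP, the ranking at B3LYP-D3(BJ)/def2-TZVP is the same in 228, reversed in 3 and too close to call in 30; that count includes this pair.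

If the pair is a new one of this class, estimate the difference at B3LYP-D3(BJ)/def2-TZVP by the one at B3LYP-D3(BJ)/def2-SVP; eight times out of ten the two lie within 1.2 kcal/mol; of the 261 ranked pairs the ranking survives in 228; for a single reaction energy the median shift is 5.2 kcal/mol, two times the difference's 0.6 kcal/mol or more; whether either level is right in itself, these counts do not say.

In this pair the difference changes by 3.7 kcal/mol, outside the rule's 1.2 kcal/mol; at B3LYP-D3(BJ)/def2-SVP the lower reaction energy belongs to the methylsulfonyl member; at B3LYP-D3(BJ)/def2-TZVP the call is too close.

How often such an estimate holds was counted on some computed cases of the class; for further cases it may hold less often.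

The reaction energies are better taken from ωB97M-V/def2-TZVP, which on the same geometries gives -52.3 kcal/mol for the ethyl member and -50.5 kcal/mol for the methylsulfonyl member. By those values the ethyl member has the lower reaction energy.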